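`N/[N:2]=[N:5]/[CH:8]=[CH2:1]`

A: The ring in which the bonds change has four atoms: C1, N2, N5 and C8. In the reactant `N/[N:2]=[N:5]/[CH:8]=[CH2:1]` they stand as an open chain, with C1 as the methylene end and N2 at the other end, bearing the amino group. In the product `N[N:2]1[N:5]=[CH:8][CH2:1]1` the same four atoms are the ring itself.

B: Then go through the bonds as drawn.

A: C1-N2 forms. That is the only new bond. C8-C1 drops to a single bond. C8-N5 rises to a double bond. N2-N5 drops to a single bond. No bond breaks outright, so the atoms all stay linked and a chain becomes a ring.

B: Four changes in a ring of four. What do you want to know from the path?

A: Three things. Do the four changes run in one go or in separate stretches? Where on the path does the saddle point stand? And how high is it?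

B: You will need a measure for how far a bond has come.

A: For that, bond orders are Wiberg bond orders in the IAO basis. On the shape, along the path the bonds change in one stage.

B: And the energies, on what footing?

A: One convention for the whole walk: unless something else is named, an energy here is an electronic energy at B3LYP-D3(BJ)/def2-SVP in the gas phase, and a barrier is counted from the minimum at the reactant end of the path.

B: Start near the reactant end. What is there to look at?

A: The distance between the two chain ends, C1 and N2, and the bond order across that gap. The calculation gives that at 23% of the stretch of the path in which the bonds change the electronic energy at B3LYP-D3(BJ)/def2-SVP in the gas phase is 25.5 kcal/mol above the minimum at the reactant end of the path, with C1-N2 at 2.27 Å (bond order 0.20).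

B: The next thing to ask is where the new bond reaches its midpoint, and where the top of the path stands.

A: By the bond orders, C1-N2 is half changed at 55% of the stretch of the path in which the bonds change. As for the top, the transition state lies at 63% of that stretch.

B: How is that position judged?

A: The calculation says that judged by how far the bond changes have come, the transition state is late.

B: Now the height of the top.

A: For the path itself the calculation gives a 40.2 kcal/mol barrier in electronic energy above the minimum at the reactant end of the path at B3LYP-D3(BJ)/def2-SVP in the gas phase. On the same geometries the calculation gives a 39.4 kcal/mol barrier in electronic energy above the minimum at the reactant end of the path at ωB97M-V/def2-TZVP//B3LYP-D3(BJ)/def2-SVP in the gas phase.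

B: Go on past the top to the end of the stretch. Look again at the same pair of atoms, now as ring neighbours.

A: Close to the product end, at 99% of the stretch of the path in which the bonds change the electronic energy at B3LYP-D3(BJ)/def2-SVP in the gas phase is 27.7 kcal/mol above the minimum at the reactant end of the path, with C1-N2 at 1.59 Å (bond order 0.92).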